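The forecaster could see the two drawn structures and the bonds that change, and it could see no number of the calculation. What does the drawing offer? Partner A is `C/[N:8]=[N+:5](\C)[N-:3]C(=O)OC`, which bears N3, N5 and N8, and partner B is `[CH2:9]=[CH2:2]`, which bears C2 and C9. In partner A, N3 carries the ester group and a formal negative charge, N5 stands in the middle of the chain with a methyl group and a formal positive charge, and N8 carries a methyl group and a double bond to N5. Two bonds form, N8-C9 and N3-C2, and the product holds a five-membered ring of N3, N5, N8, C9 and C2.

The forecaster reasoned that ethylene would offer no push toward either end of the chain, so any difference between the two forming bonds should come from partner A. The forecaster argued that the ester group would draw the lone pair of N3 into the carbonyl, and that bonding at N3 would cost this conjugation. N8 was thought to hold a more available lone pair. The forecaster concluded that N8-C9 would be the shorter bond at the transition state and that N3-C2 would stay clearly longer. The forecaster thought that partner A should be reactive toward a simple alkene. It reasoned that the ester group would damp N3 and that joining two molecules would cost entropy, and that both costs should weigh on the free energy barrier. The forecaster judged that the transition state would be central, neither early nor late.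

What has to be established first is a saddle point. The calculation locates one, with a single imaginary frequency of 356i cm-1. What has to be known next is the length of each forming bond there. The optimised structure has N8-C9 at 2.16 Å at the transition state. The forecast of 2.16 Å for N8-C9 is exactly the calculated value and counts as a hit. At the nitrogen that bears the ester group, the optimised geometry shows N3-C2 at 2.18 Å. The forecast of 2.32 Å for N3-C2 is 0.14 Å longer than the calculated value and counts as a hit. Set side by side, N8-C9 at the transition state, 2.16 Å, and N3-C2, 2.18 Å, are about the same. A length at the saddle point needs its end point for comparison, and the path supplies N8-C9 at 1.46 Å at the product end of the path and N3-C2 at 1.48 Å.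

How far has each bond come, then? That takes a second measure. For this question, the bond orders are of Wiberg's kind, in the IAO basis and the charges are IAO charges, at B3LYP-D3(BJ)/def2-SVP. The new bonds appear as N8-C9 with a bond order of 0.36 at the transition state and N3-C2 with a bond order of 0.33. The bonds of the starting molecules stand as C9-C2 with a bond order of 1.57, N8-N5 with a bond order of 1.33 and N5-N3 with a bond order of 1.23. The two forming bonds have made 35% of their change in bond order on average. The blind forecast that the transition state would be central does not hold: the transition state is early.

Does one of the two new bonds run ahead of the other? N8-C9 and N3-C2 are about equally far along at the transition state, and along the path N8-C9 and N3-C2 change together. What does the whole path look like? Along the path the bonds change in one stage. Does either direction of electron flow stand out? The gap from the HOMO of partner A to the LUMO of partner B at B3LYP-D3(BJ)/def2-SVP, 6.3 eV, and the gap from the HOMO of partner B to the LUMO of partner A at B3LYP-D3(BJ)/def2-SVP, 6.2 eV, are about the same. The charge count adds its own answer: partner A has taken up 0.04 e of charge at the transition state, and partner B has given up 0.04 e of charge at the transition state.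

That leaves the energies, and their terms must be fixed at the outset: barriers are counted from the separated molecules; unless something else is named they are given in free energy (low modes after Grimme, 1 atm), in the gas phase, at ωB97M-V/def2-TZVP//B3LYP-D3(BJ)/def2-SVP. What separates the two sides of the step? The calculation gives a -32.0 kcal/mol reaction energy in free energy (low modes after Grimme, 1 atm) between the separate, relaxed molecules of the two sides at ωB97M-V/def2-TZVP//B3LYP-D3(BJ)/def2-SVP in the gas phase. Does a surrounding medium change the height of the saddle point? Going from the gas phase to the SMD (solvation model based on density) continuum model of acetonitrile at B3LYP-D3(BJ)/def2-SVP, in electronic energy, raises the barrier, counted from the separated molecules, by 1.8 kcal/mol, and going from the gas phase to the SMD (solvation model based on density) continuum model of toluene at B3LYP-D3(BJ)/def2-SVP, in electronic energy, moves the barrier, counted from the separated molecules, by 0.4 kcal/mol, which counts as about the same. How much does the choice of functional and basis set matter? Across the levels tried, the barrier in free energy (low modes after Grimme, 1 atm) above the separated molecules in the gas phase, always with the saddle point and the minima on both sides as optimised at B3LYP-D3(BJ)/def2-SVP, comes to 18.4 kcal/mol at B3LYP-D3(BJ)/def2-SVP, 21.5 kcal/mol at M06-2X/6-311+G(d,p), 18.9 kcal/mol at M06-2X/6-31G(d), 24.0 kcal/mol at ωB97X-D/6-311+G(d,p) and 24.3 kcal/mol at ωB97M-V/def2-TZVP. The blind forecast of 28.0 kcal/mol for the barrier in free energy (low modes after Grimme, 1 atm) above the separated molecules at ωB97M-V/def2-TZVP//B3LYP-D3(BJ)/def2-SVP in the gas phase lies 3.7 kcal/mol over the calculated value.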